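`C/[N:5]=[CH:6]/[C:3](CC#N)=[CH:2]\[O:9][SiH:7](C)C>>C[N:5](/[CH:6]=[C:3](/CC#N)[CH:2]=[O:9])[SiH:7](C)C`

`C/[N:5]=[CH:6]/[C:3](C)=[CH:2]\[O:9][SiH:7](C)C>>C[N:5](/[CH:6]=[C:3](/C)[CH:2]=[O:9])[SiH:7](C)C`

Read from left to right, both reactions drawn here are of one class: each is a 1,5-shift of a silyl group from oxygen to nitrogen.

Both the cyanomethyl member and the methyl member keep one skeleton: a five-atom chain of N5, C6, C3, C2 and O9, with the silyl group on O9. That group is Si7 bearing one hydrogen and two methyl groups. Each reactant is an imine and a silyl enol ether sharing the chain, with double bonds between N5 and C6 and between C3 and C2. N5 carries a methyl group; C6 and C2 each carry one hydrogen. In both reactions the N5-Si7 bond forms and the O9-Si7 bond breaks. Along the chain, C6-C3 rises to a double bond, C2-O9 rises to a double bond, N5-C6 drops to a single bond and C3-C2 drops to a single bond. The one change between the reactions is the group on C3: a methylene carrying a cyano group in the cyanomethyl member, a plain methyl group in the methyl member. C3 is bonded to C6 and C2, and those atoms carry N5 and O9. The group therefore sits further off from the atoms that exchange the silyl group. Each product is an enamine carrying an aldehyde: N5 holds Si7, its methyl group and C6, and C2 and O9 form the carbonyl.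

One set of geometries, from the gas phase, serves both media; a barrier means, for both members, the height above the reactant at its lowest located minimum; the kind of energy and the level stay the same throughout: electronic energy, at B3LYP-D3(BJ)/def2-SVP; two barriers that lie 1.0 kcal/mol or less apart count as too close to call.

For the cyanomethyl member the barrier in the gas phase is 7.2 kcal/mol, for the methyl member it is 4.8 kcal/mol, a gap of 2.4 kcal/mol with the methyl member as the lower.

The barriers in a conductor-like polarizable continuum model of toluene are 6.7 kcal/mol for the cyanomethyl member and 5.2 kcal/mol for the methyl member: the methyl member has the lower barrier, by 1.5 kcal/mol.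

The cyanomethyl member's barrier moves by -0.5 kcal/mol from the gas phase to the conductor-like model of toluene, the methyl member's by +0.4 kcal/mol; the methyl member's barrier less the cyanomethyl member's makes a gap of -2.4 kcal/mol before the change and of -1.5 kcal/mol after, a move of 0.9 kcal/mol.

Over 64 counted pairs, made of 57 reactions of this class, by size, the median move is 0.6 kcal/mol for a barrier and 0.8 kcal/mol for a gap, and eight gaps of ten move by 1.3 kcal/mol or less; 38 of the pairs have a gap that is called in the gas phase: in the conductor-like model of toluene the order is kept in 32 of these, turned round in none and too close to call in 6; the class's count takes in this pair too.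

If a further pair of this class is in question, what the gap is in the gas phase serves as the estimate in the conductor-like model of toluene, and eight of ten stay within 1.3 kcal/mol of that; a barrier by itself moves by 0.6 kcal/mol in the median, no further than a gap (0.8 kcal/mol); the 1.3 kcal/mol comes from the spread of the gaps' moves and says nothing of the error of the continuum model.

This pair's own move of the gap, 0.9 kcal/mol, lies within the 1.3 kcal/mol that covers eight cases of ten; the order of the two holds, with the methyl member the lower in the gas phase as in the conductor-like model of toluene.

How often such an estimate holds was counted on some computed cases of the class; for further cases it may hold less often.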